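`C/[CH:1]=[CH:5]/[CH:2]=[CH:3]/C#N.C[CH:7]=[O:4]>>C[C@@H:1]1[CH:5]=[CH:2][C@H:3](C#N)[C@H:7](C)[O:4]1`

`CO/[CH:3]=[CH:2]/[CH:5]=[CH:1]/C.C[CH:7]=[O:4]>>CO[C@H:3]1[CH:2]=[CH:5][C@@H:1](C)[O:4][C@H:7]1C`

Read from left to right, both reactions drawn here are of one class: each is a hetero-Diels-Alder reaction of a diene with a heterodienophile.

Same in both: the heterodienophile is acetaldehyde, with its carbonyl between C7 and O4 and a methyl group on C7. The diene is a four-carbon chain running C1, C5, C2, C3, with double bonds from C1 to C5 and from C2 to C3, and a methyl group on C1. Two bonds form in both the cyano member and the methoxy member: C3-C7 and C1-O4. C3, one end of the diene, bonds to the carbonyl carbon; C1, the other end, bonds to the carbonyl oxygen. No bond breaks outright. C7-O4 drops to a single bond, C3-C2 drops to a single bond, C5-C1 drops to a single bond, and C2-C5 rises to a double bond. The one group that changes sits on C3, an atom that gains a bond: the cyano member carries a cyano group there, attached through its carbon, and the methoxy member carries a methoxy group, attached through its oxygen. Each product is a six-membered ring of five carbons and one oxygen, with O4 joined to C1 and C7 and the ring double bond at C2-C5. Its three stereocentres are C1 and C7, each with a methyl group, and C3, with the cyano or methoxy group.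

Both media are asked on one set of geometries, optimised in the gas phase; the barriers are told in electronic energy, all of them at B3LYP-D3(BJ)/def2-SVP; at 1.0 kcal/mol or less a gap counts as too close to call; a barrier means, for both members, the height above the separated molecules.

In the gas phase the barrier is 18.9 kcal/mol for the cyano member and 21.7 kcal/mol for the methoxy member; the cyano member's is the lower by 2.8 kcal/mol.

The cyano member comes to a barrier of 20.2 kcal/mol in a conductor-like polarizable continuum model of toluene, the methoxy member to one of 22.6 kcal/mol: the cyano member has the lower one, by 2.4 kcal/mol.

From the gas phase to the conductor-like model of toluene the cyano member's barrier moves by +1.3 kcal/mol and the methoxy member's by +0.9 kcal/mol; the methoxy member's barrier less the cyano member's makes a gap of +2.8 kcal/mol before the change and of +2.4 kcal/mol after, a move of 0.4 kcal/mol.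

With 507 pairs of 515 reactions of this class counted, the sizes of the moves have these medians: 0.5 kcal/mol for a barrier, 0.3 kcal/mol for a gap; for eight of ten gaps the move is 0.7 kcal/mol or less; the order that is called in the gas phase, in 355 pairs, stands in the conductor-like model of toluene in 337, is turned round in none and is too close to call in 18; this pair is among those counted.

As for a further pair of this class, take the gap in the gas phase as the estimate of the gap in the conductor-like model of toluene, usually to within 0.7 kcal/mol; against a gap's 0.3 kcal/mol, a barrier's own median move is 0.5 kcal/mol: more, but not twice as much; how true the continuum model is lies outside these numbers.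

For this pair the gap's move is 0.4 kcal/mol: within the 0.7 kcal/mol of eight in ten; the order of the two holds, with the cyano member the lower in the gas phase as in the conductor-like model of toluene.

How often such an estimate holds was counted on some computed cases of the class; for further cases it may hold less often.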